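How far along its path does the saddle point of this step lie, and where does that stand among the steps of its class? Read off the structures as drawn, the reaction is `C/[CH:7]=[CH:9]/CO.C[C:10](=[O:2])[O:3][OH:5]>>C[C@@H:7]1[C@@H:9](CO)[O:5]1.C[C:10]([OH:2])=[O:3]`. The alkene `C/[CH:7]=[CH:9]/CO` has two reacting carbons, C7 and C9, joined by a double bond. C7 bears a methyl group and one hydrogen. C9 bears a hydroxymethyl group and one hydrogen, which places a hydroxyl oxygen on the carbon next to C9. The methyl group and the hydroxymethyl group stand trans across the double bond as drawn. The peracid `C[C:10](=[O:2])[O:3][OH:5]` carries a methyl group on C10, and C10 also holds the doubly bonded O2 and the singly bonded O3. O3 is joined to O5, and O5 bears H5. The products are `C[C@H]1O[C@@H]1CO`, with a three-membered ring of two carbons and one oxygen that carries the methyl group and the hydroxymethyl group on its two carbons, and `CC(=O)O`, a carboxylic acid. As drawn, from left to right, this step is an epoxidation of an alkene by a peracid (the Prilezhaev reaction).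

Between these drawn structures three bonds form and two break. O5 is the atom handed over to the alkene: C7-O5 forms and C9-O5 forms, which closes the ring on C7 and C9. C7-C9 drops to a single bond. O5-O3 breaks, which parts O5 from the rest of the peracid. O5-H5 breaks and H5-O2 forms, which carries H5 from O5 onto O2. In the same step C10-O2 drops to a single bond and O3-C10 rises to a double bond. O2, the carbonyl oxygen of the peracid, thus ends as the hydroxyl oxygen of the acid, and O3 ends as its carbonyl oxygen. The hydroxymethyl group and the methyl groups on C7 and C10 hold no bond that changes, and they reach the products as drawn. C7 and C9 each keep their hydrogen. These five forming and breaking bonds are the ones to trace along the path from the saddle point down to both ends.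

Counted from the complex of the two partners, the energies are electronic, at B3LYP-D3(BJ)/def2-SVP in the gas phase; how far a bond has come is measured by the share made of its change in Wiberg bond order from end to end of the path. The barrier comes to 17.0 kcal/mol, the reaction energy to -61.8 kcal/mol. The saddle point in numbers: C7-O5 2.09 Å (bond order 0.29), C9-O5 2.12 Å (bond order 0.28), H5-O2 1.59 Å (bond order 0.17), O5-H5 1.02 Å (bond order 0.69) and O5-O3 1.84 Å (bond order 0.51). On the mean the several forming and breaking bonds have come 27% of their way at the saddle point; the 120 steps of its class computed alike show a median of 28%, eight of ten between 23% and 32%: this step lies inside that span. Halved at the median of their reaction energies, -52.6 kcal/mol, these steps show a median of 27% at the saddle points of the more downhill half and of 29% in the other half: in this class the bonds have come less far at the saddle points of the more downhill steps; this step is of the more downhill half. Its class beside two others computed alike, in the order of their median reaction energies; each gives that median and the median of how far the bonds have come at the saddle points: this step's own class, 120 steps: -52.6 kcal/mol, 28%; 94 steps of the kind a six-electron ring closure of a dienylketene to a cyclohexa-2,4-dienone: -28.2 kcal/mol, 28%; 67 steps of the kind a [1,7]-sigmatropic hydrogen shift: -3.7 kcal/mol, 49%. A next step of this step's class has 5 points to allow for around the class's median: eight of ten or more of its steps keep within that; less far the more downhill that next step is.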